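Question: what barrier and what reaction energy does the step `CO[Si:9]OC.Clc1ccccc1[SiH3:1]>>CO[SiH:9](OC)[SiH2:1]c1ccccc1Cl` have at each of the three levels of theory applied to it?

The structures as drawn settle the bonds. In `CO[Si:9]OC`, Si9 carries two methoxy groups through their oxygens and no hydrogen, and it has just two bonds. In `[SiH3:1]c1ccccc1Cl`, Si1 carries a chlorophenyl ring and three hydrogens, one of them named H1. The chlorine stands on the ring carbon next to the one that bears Si1. In `CO[SiH:9](OC)[SiH2:1]c1ccccc1Cl`, Si9 has four bonds: the two to the methoxy oxygens, one to Si1 and one to the former H1, while Si1 keeps its ring and its two remaining hydrogens. Two bonds form, Si9-Si1 and Si9-H1, and one breaks, Si1-H1.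

As drawn, from left to right, this step is an insertion of a silylene into the Si-H bond of a hydrosilane.

The saddle point and the minima on both sides were optimised at B3LYP-D3(BJ)/def2-SVP, and the other two levels are single points on those geometries. How high is the barrier at each level, what reaction energy belongs to each, and how far apart do the barriers lie? The level is B3LYP-D3(BJ)/def2-SVP in the gas phase, the energies are given in electronic energy and a barrier is counted from the separated molecules, unless something else is named.

The computed step faces a barrier that comes to 24.2 kcal/mol in electronic energy above the separated molecules at B3LYP-D3(BJ)/def2-SVP in the gas phase. The first single point yields a barrier that comes to 26.7 kcal/mol in electronic energy above the separated molecules at M06-2X/6-311+G(d,p)//B3LYP-D3(BJ)/def2-SVP in the gas phase. The second single point yields a barrier that comes to 25.6 kcal/mol in electronic energy above the separated molecules at ωB97M-V/def2-TZVP//B3LYP-D3(BJ)/def2-SVP in the gas phase.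

Now the reaction energies, with the relaxed product set against the two relaxed reactants. The calculation arrives at a reaction energy that comes to -31.8 kcal/mol in electronic energy between the separate, relaxed molecules of the two sides at B3LYP-D3(BJ)/def2-SVP in the gas phase. The first single point yields a reaction energy that comes to -31.1 kcal/mol in electronic energy between the separate, relaxed molecules of the two sides at M06-2X/6-311+G(d,p)//B3LYP-D3(BJ)/def2-SVP in the gas phase. The second single point yields a reaction energy that comes to -29.3 kcal/mol in electronic energy between the separate, relaxed molecules of the two sides at ωB97M-V/def2-TZVP//B3LYP-D3(BJ)/def2-SVP in the gas phase.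

What remains is the shift of the barrier against the level of the geometries, taken in the order used above. In electronic energy in the gas phase, the change from B3LYP-D3(BJ)/def2-SVP to M06-2X/6-311+G(d,p)//B3LYP-D3(BJ)/def2-SVP raises the barrier, counted from the separated molecules, by 2.5 kcal/mol. For the remaining level, in electronic energy in the gas phase, the change from B3LYP-D3(BJ)/def2-SVP to ωB97M-V/def2-TZVP//B3LYP-D3(BJ)/def2-SVP raises the barrier, counted from the separated molecules, by 1.4 kcal/mol.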